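Student: How close can somebody come to the transition state of this elimination who sees nothing but the drawn structures?

Let us begin with what the forecaster could see, and what not. It had the reaction as drawn, `C[CH:7](C)[CH2:2][N+:5](C)(C)[O-:4]>>C[C:7](C)=[CH2:2].C[N:5](C)[OH:4]`, the list of the bonds that change, the level of theory and the medium. It had no energy, no length and no bond order from the calculation. The reactant `C[CH:7](C)[CH2:2][N+:5](C)(C)[O-:4]` carries a formal negative charge on O4 and a formal positive charge on N5, which are bonded to each other. N5 is bonded to C2, C2 to C7, and C7 bears H7 and two methyl groups. On the way to `[CH2:2]=[C:7](C)C` and `C[N:5](C)[OH:4]`, H7-O4 forms, H7-C7 breaks and C2-N5 breaks.

From this the forecaster reasoned that O4 would act as a base built into the molecule and reach back for H7. It pictured the whole change as a single event passing through no intermediate. The forecaster thought that the two methyl groups on C7 should stabilise whatever character develops there during the transfer, and that this should bring the barrier down. It reasoned, mistakenly, that the two methyl groups on N5 would make the nitrogen a good leaving group; the leaving ability comes from the nitrogen's positive charge. It also assumed that eliminations of this kind would need only mild heating, and it guessed its barrier from that. For the geometry, the forecaster expected C2-N5 to be stretched but still partly intact. It expected H7 to sit between its old and its new partner. Making and breaking of bonds should each be about midway, it concluded, and it guessed a central transition state.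

Now to the calculation, geometry before energy. Start with the hydrogen on its way from carbon to oxygen: the optimised saddle point has an H7-O4 distance of 1.28 Å at the transition state, and the forecast of 1.30 Å for H7-O4 came out 0.02 Å too long, which counts as a hit. Its old bond, which starts from an H7-C7 distance of 1.10 Å at the reactant end of the path, is found with an H7-C7 distance of 1.33 Å at the transition state. The leaving nitrogen comes next. From a C2-N5 distance of 1.53 Å at the reactant end of the path the structure goes to a C2-N5 distance of 2.08 Å at the transition state. On this second length, the forecast of 2.05 Å for C2-N5 came out 0.03 Å too short, which counts as a hit.

How high is the saddle point? A word on conventions: what follows is electronic energy at B3LYP-D3(BJ)/def2-TZVP on geometries from B3LYP-D3(BJ)/def2-SVP in the gas phase wherever nothing else is named, with each barrier counted from the minimum at the reactant end of the path. The climb comes out as a barrier of 22.1 kcal/mol in electronic energy above the minimum at the reactant end of the path at B3LYP-D3(BJ)/def2-TZVP//B3LYP-D3(BJ)/def2-SVP in the gas phase. The blind forecast of 27.0 kcal/mol for the barrier in electronic energy above the minimum at the reactant end of the path at B3LYP-D3(BJ)/def2-TZVP//B3LYP-D3(BJ)/def2-SVP in the gas phase came out 4.9 kcal/mol too high. Across the whole step the computed change is a -5.7 kcal/mol reaction energy in electronic energy between the minima at the two ends of the path at B3LYP-D3(BJ)/def2-TZVP//B3LYP-D3(BJ)/def2-SVP in the gas phase.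

Lengths alone leave open how far each bond has come, and bond orders speak to that; bond orders are Wiberg bond orders in the IAO basis and charges are IAO charges, at B3LYP-D3(BJ)/def2-SVP. For the hydrogen, H7-O4 stands at 49% of its change in bond order at the transition state and H7-C7 stands at 50% of its change in bond order. For the bond to nitrogen, C2-N5 stands at 56% of its change in bond order. Over all of them, the three forming and breaking bonds have made 52% of their change in bond order on average, and the analysis assigns a synchronicity of 0.96 at the transition state. As for the place of the saddle point along the path, the blind forecast that the transition state would be central holds: the transition state is central.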